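`CCC[C:3]#[N+:7][S-:9].FC(F)(F)[C:1]#[CH:8]>>CCC[c:3]1[n:7][s:9][cH:8][c:1]1C(F)(F)F`

`CCC[C:3]#[N+:7][S-:9].c1cncc([C:1]#[CH:8])c1>>CCC[c:3]1[n:7][s:9][cH:8][c:1]1-c1cccnc1`

Taken from left to right as drawn, the one reaction is a 1,3-dipolar cycloaddition of a nitrile sulfide to an alkyne and so is the other.

Same in the trifluoromethyl member and the 3-pyridyl member: the left-hand side starts with the nitrile sulfide, a propyl chain on C3, then N7, then S9, with a formal plus on N7 and a formal minus on S9. Beside it stands a terminal alkyne, C1 triple-bonded to C8, with the hydrogen on C8. The right-hand side of each reaction is one molecule holding a five-membered ring. Read round, its ring atoms are C3, N7, S9, C8, C1. New on the right-hand side are C3-C1 and S9-C8: these two bonds form and close the ring. No pair of atoms is cut apart. C3-N7 and C1-C8 are drawn triple on the left-hand side and stand as ring bonds on the right-hand side, the triple bond gone from each.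

The one changed group sits on C1: a trifluoromethyl group in the trifluoromethyl member, a 3-pyridyl group in the 3-pyridyl member. That puts it directly on an atom whose bonds change, on an alkyne carbon on the left-hand side and on a ring carbon between C3 and C8 on the right-hand side. It is also next to C8 and C3, the far ends of the two new bonds' neighbourhood at C1.

Right-hand side less left-hand side, taken between the separate, relaxed molecules of the two sides: that is either member's reaction energy; structures are not part of the comparison: reactants and products are the gas-phase ones in both media; the reaction energies compared are electronic ones, from the single level B3LYP-D3(BJ)/def2-SVP; reaction energies are ranked with their signs, the more negative being the lower, and not ranked at 1.0 kcal/mol or less apart.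

In the gas phase the reaction energy of the trifluoromethyl member is -88.0 kcal/mol and that of the 3-pyridyl member -78.8 kcal/mol: the trifluoromethyl member is lower in reaction energy by 9.2 kcal/mol.

In a conductor-like polarizable continuum model of acetonitrile the trifluoromethyl member shows a reaction energy of -82.7 kcal/mol, the 3-pyridyl member one of -74.1 kcal/mol: the trifluoromethyl member is lower in reaction energy by 8.6 kcal/mol.

Run the 3-pyridyl member's reaction forwards and the trifluoromethyl member's backwards, on paper: the energy of that exchange is the 3-pyridyl member's reaction energy less the trifluoromethyl member's.

On going from the gas phase to the conductor-like model of acetonitrile the reaction energy of the trifluoromethyl member shifts by +5.3 kcal/mol, the one of the 3-pyridyl member by +4.7 kcal/mol: the difference goes from +9.2 kcal/mol to +8.6 kcal/mol, a change of 0.6 kcal/mol.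

From 281 reactions of this class 363 pairs were formed and counted: by size, reaction energies shift by 3.5 kcal/mol in the median and differences change by 0.4 kcal/mol; eight in ten differences change by no more than 1.0 kcal/mol; a lower member can be named in the gas phase in 186 pairs: in the conductor-like model of acetonitrile the same member is lower in 168, the other in 6, and the call is too close in 12; this pair is part of that count.

On a further pair from this class, take the difference in the conductor-like model of acetonitrile to be its value in the gas phase: within 1.0 kcal/mol of that value eight times out of ten; the lower member stays the lower in 168 of 186 pairs that can be ranked; the 0.4 kcal/mol of a difference compares with 3.5 kcal/mol for a reaction energy on its own: at least double; what is measured is the change of medium, not the error of the continuum model.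

Held against that rule, this pair's difference changes by 0.6 kcal/mol, within the rule's 1.0 kcal/mol; in the gas phase as in the conductor-like model of acetonitrile, the lower reaction energy belongs to the trifluoromethyl member.

How often such an estimate holds was counted on some computed cases of the class; for further cases it may hold less often.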